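You asked: how high is the barrier of this step, and which number should I quote?

Start with the groups on the reacting atoms in `Clc1ccc([N:1]=[N+:9]=[N-:2])cc1.C[C:7]#[C:5]CO>>C[c:7]1[n:1](-c2ccc(Cl)cc2)[n:9][n:2][c:5]1CO`. N1 carries the para-chlorophenyl ring, N9 stands in the middle of the azide, and N2 is its end nitrogen. On the alkyne, C7 carries a methyl group and C5 carries a hydroxymethyl group. The new bonds are N1-C7 and N2-C5, and the product holds a five-membered ring. The step drawn here, read from left to right, is a 1,3-dipolar cycloaddition of an azide to an alkyne.

The forecaster reasoned that the azide must bend and the alkyne must distort before bonding pays off. It reasoned that the methyl and hydroxymethyl groups would do little to help. The forecaster reasoned that two pi bonds would be traded for two sigma bonds and that a triazole ring would be created. It reasoned that this trade would leave the reaction energy negative.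

Now for the numbers. Unless something else is named, an energy here is an electronic energy at ωB97M-V/def2-TZVP on geometries from B3LYP-D3(BJ)/def2-SVP in the gas phase and a barrier is counted from the separated molecules. The saddle point stands at a barrier that comes to 19.3 kcal/mol above the separated molecules, in electronic energy at ωB97M-V/def2-TZVP//B3LYP-D3(BJ)/def2-SVP in the gas phase. Concerning that climb, the blind forecast of 26.0 kcal/mol for the barrier in electronic energy above the separated molecules at ωB97M-V/def2-TZVP//B3LYP-D3(BJ)/def2-SVP in the gas phase came out 6.7 kcal/mol too high.

The same saddle point carries other numbers, one for each kind of energy. Zero-point energy brings a barrier that comes to 20.3 kcal/mol above the separated molecules, in electronic energy with zero-point energy at ωB97M-V/def2-TZVP//B3LYP-D3(BJ)/def2-SVP in the gas phase. The enthalpy of activation is the heat content of the saddle point minus that of the separated molecules, with zero-point and thermal energy counted in. For this quantity the calculation has a barrier that comes to 19.7 kcal/mol above the separated molecules, in enthalpy at ωB97M-V/def2-TZVP//B3LYP-D3(BJ)/def2-SVP in the gas phase. Free energy then comes out as a barrier that comes to 33.9 kcal/mol above the separated molecules, in free energy (harmonic, 1 atm) at ωB97M-V/def2-TZVP//B3LYP-D3(BJ)/def2-SVP in the gas phase. The treatment of the low modes brings a barrier that comes to 34.3 kcal/mol above the separated molecules, in free energy (low modes after Grimme, 1 atm) at ωB97M-V/def2-TZVP//B3LYP-D3(BJ)/def2-SVP in the gas phase. The standard state is the next choice, and it gives a barrier that comes to 32.0 kcal/mol above the separated molecules, in free energy (harmonic, 1 M) at ωB97M-V/def2-TZVP//B3LYP-D3(BJ)/def2-SVP in the gas phase. With both choices in place, the value is a barrier that comes to 32.5 kcal/mol above the separated molecules, in free energy (low modes after Grimme, 1 M) at ωB97M-V/def2-TZVP//B3LYP-D3(BJ)/def2-SVP in the gas phase.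

The level of theory is the next thing to vary. Level after level on the same structures (the saddle point and the minima on both sides, from B3LYP-D3(BJ)/def2-SVP), the barrier in electronic energy above the separated molecules in the gas phase reads 12.4 kcal/mol at B3LYP-D3(BJ)/def2-SVP, 10.9 kcal/mol at B3LYP-D3(BJ)/6-31G(d), 16.5 kcal/mol at B3LYP-D3(BJ)/def2-TZVP, 21.3 kcal/mol at ωB97X-D/def2-TZVP and 19.3 kcal/mol at ωB97M-V/def2-TZVP. Each shift can be read against the level that gave the geometry. Set against B3LYP-D3(BJ)/def2-SVP, B3LYP-D3(BJ)/6-31G(d)//B3LYP-D3(BJ)/def2-SVP lowers the barrier, counted from the separated molecules, by 1.5 kcal/mol; both barriers are in electronic energy in the gas phase. Staying with that reference, set against B3LYP-D3(BJ)/def2-SVP, B3LYP-D3(BJ)/def2-TZVP//B3LYP-D3(BJ)/def2-SVP raises the barrier, counted from the separated molecules, by 4.1 kcal/mol; both barriers are in electronic energy in the gas phase. The third comparison is that set against B3LYP-D3(BJ)/def2-SVP, ωB97X-D/def2-TZVP//B3LYP-D3(BJ)/def2-SVP raises the barrier, counted from the separated molecules, by 8.9 kcal/mol; both barriers are in electronic energy in the gas phase.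

The medium is the final change. The barrier, counted from the separated molecules, rises by 2.7 kcal/mol on the way from the gas phase into a conductor-like polarizable continuum model of acetonitrile, at B3LYP-D3(BJ)/def2-SVP, in electronic energy. With the second model of that solvent, the barrier, counted from the separated molecules, rises by 1.7 kcal/mol on the way from the gas phase into the SMD (solvation model based on density) continuum model of acetonitrile, at B3LYP-D3(BJ)/def2-SVP, in electronic energy. For the other solvent, the barrier, counted from the separated molecules, rises by 1.5 kcal/mol on the way from the gas phase into a conductor-like polarizable continuum model of toluene, at B3LYP-D3(BJ)/def2-SVP, in electronic energy. In its second model, the barrier, counted from the separated molecules, moves by 0.4 kcal/mol on the way from the gas phase into the SMD (solvation model based on density) continuum model of toluene, at B3LYP-D3(BJ)/def2-SVP, in electronic energy: the two values count as about the same.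

Past the saddle point, the path leads to the ring. The path has a -64.6 kcal/mol reaction energy between the minima at the two ends of the path, in electronic energy at ωB97M-V/def2-TZVP//B3LYP-D3(BJ)/def2-SVP in the gas phase. The geometry's own level gives a -59.3 kcal/mol reaction energy between the minima at the two ends of the path, in electronic energy at B3LYP-D3(BJ)/def2-SVP in the gas phase. The separated molecules give a -71.9 kcal/mol reaction energy between the separate, relaxed molecules of the two sides, in electronic energy at ωB97M-V/def2-TZVP//B3LYP-D3(BJ)/def2-SVP in the gas phase. For the step as a whole, the blind forecast of -62.0 kcal/mol for the reaction energy in electronic energy between the separate, relaxed molecules of the two sides at ωB97M-V/def2-TZVP//B3LYP-D3(BJ)/def2-SVP in the gas phase came out 9.9 kcal/mol too high.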